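`c1ccc([N+:9](=[CH2:7])[O-:4])cc1.NC(=O)[CH:6]=[CH2:3]>>NC(=O)[C@@H:6]1[CH2:7][N:9](c2ccccc2)[O:4][CH2:3]1`

`CC[N+:9](=[CH2:7])[O-:4].NC(=O)[CH:6]=[CH2:3]>>CC[N:9]1[CH2:7][C@@H:6](C(N)=O)[CH2:3][O:4]1`

One class holds both reactions shown: taken from left to right as drawn, either one is a 1,3-dipolar cycloaddition of a nitrone to an alkene.

One group separates the two cases: the substituent on N9, a phenyl ring in the phenyl member and an ethyl group in the ethyl member. The left-hand side of each reaction holds two molecules. One is the nitrone, in which N9 bears a formal positive charge and is double-bonded to the methylene carbon C7 and single-bonded to O4, which bears a formal negative charge. The other is an alkene with a carbamoyl group on C6, whose double bond runs to the terminal carbon C3. The right-hand side holds one molecule, a ring of five atoms in the sequence N9, C7, C6, C3, O4, with no formal charges. Two bonds stand there that the left-hand side lacks: C7-C6 and O4-C3. Neither double bond of the left-hand side remains: C7-N9 drops to a single bond, and C6-C3 drops to a single bond. The changed group sits on N9 on both sides, so it stands on an atom whose bonds change; in the phenyl member a ring carbon carries the link to N9, in the ethyl member a methylene carbon.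

A difference of 1.0 kcal/mol or less is too close to call; above that, the lower reaction energy is the more negative or less positive one; the reaction energies compared are electronic ones, for the gas phase; the same structures, those optimised at B3LYP-D3(BJ)/def2-SVP, are used at both levels; right-hand side less left-hand side, taken between the separate, relaxed molecules of the two sides: that is either member's reaction energy. Taken at B3LYP-D3(BJ)/def2-SVP, the reaction energy is -36.9 kcal/mol in the phenyl member's case and -31.5 kcal/mol in the ethyl member's; the two differ by 5.4 kcal/mol, with the phenyl member the lower. The phenyl member has a reaction energy of -38.8 kcal/mol at ωB97M-V/def2-TZVP, the ethyl member one of -34.6 kcal/mol; the two differ by 4.2 kcal/mol, with the phenyl member the lower. The ethyl member's reaction energy less the phenyl member's equals the energy of an exchange on paper, in which the ethyl member's reaction runs forwards and the phenyl member's backwards. Putting ωB97M-V/def2-TZVP in place of B3LYP-D3(BJ)/def2-SVP shifts the phenyl member's reaction energy by -1.9 kcal/mol and the ethyl member's by -3.1 kcal/mol; the difference reads +5.4 kcal/mol at B3LYP-D3(BJ)/def2-SVP and +4.2 kcal/mol at ωB97M-V/def2-TZVP and so changes by 1.2 kcal/mol. For 278 pairs from 342 reactions of the class, the median shift of a reaction energy is 3.6 kcal/mol in size, the median change of a difference 0.8 kcal/mol; eight in ten differences change by 1.7 kcal/mol or less; ranking is possible at B3LYP-D3(BJ)/def2-SVP for 191 pairs: at ωB97M-V/def2-TZVP the ranking comes out the same in 161, opposite in 1, too close to call in 29; that count includes this pair. If the pair is a new one of this class, take the difference at ωB97M-V/def2-TZVP to be its value at B3LYP-D3(BJ)/def2-SVP: within 1.7 kcal/mol of that value eight times out of ten; the lower member stays the lower in 161 of 191 pairs that can be ranked; the 0.8 kcal/mol of a difference compares with 3.6 kcal/mol for a reaction energy on its own: at least double; whether either level is right in itself, these counts do not say. In this pair the difference changes by 1.2 kcal/mol, within the rule's 1.7 kcal/mol; the ranking is the same both times: the phenyl member lies lower at B3LYP-D3(BJ)/def2-SVP and at ωB97M-V/def2-TZVP.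

How often such an estimate holds was counted on some computed cases of the class; for further cases it may hold less often.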